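`CS[C:2]([O:9][CH2:5][CH3:8])=[S:1]`

The question: which bonds change between the two sides of this step, and what does the calculation make of those two sides? The ring of six atoms in which the bonds change at the transition state runs through H8, C8, C5, O9, C2 and S1 of the reaction `CS[C:2]([O:9][CH2:5][CH3:8])=[S:1]>>[CH2:8]=[CH2:5].CS[C:2](=[O:9])[SH:1]`. As drawn, from left to right, this step is a Chugaev elimination.

On the left stands one molecule, `[CH3:8][CH2:5][O:9][C:2](=[S:1])SC`. An ethyl group sits on O9, and a methylsulfanyl group sits on C2. C5 is the methylene end of the ethyl group, bound to O9; C8 is its methyl end and carries H8. S1 is the thione sulfur, double-bonded to C2. On the right stand two molecules. One is ethene, `[CH2:8]=[CH2:5]`, built from C5 and C8. The other is `CS[C:2](=[O:9])[SH:1]`, a thiol at S1 with O9 as its carbonyl oxygen. One bond is new: H8-S1 forms. Two are gone: H8-C8 breaks and C5-O9 breaks. C8-C5 rises to a double bond. O9-C2 rises to a double bond. C2-S1 drops to a single bond.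

Everything here is at B3LYP-D3(BJ)/def2-SVP in the gas phase, the geometries and harmonic frequencies too; throughout this class one molecule becomes two; each reaction energy is the difference between the separate, relaxed molecules of the two sides: what the product side has, less what the reactant side has; free energies are for ideal gases at 298.15 K, each species at 1 atm. For this step the calculation gives a reaction energy of 17.4 kcal/mol in electronic energy and of 0.6 kcal/mol in free energy: its correction is -16.8 kcal/mol. By itself the entropy term is -12.3 kcal/mol: each of the two products has translation and rotation of its own, where the one reactant had a single share; beside the entropy term stands -4.5 kcal/mol of zero-point energy and thermal enthalpy. Whatever the class, over 8,144 computed steps in which one molecule becomes two, the largest with 24 non-hydrogen atoms, the corrections have their median at -15.1 kcal/mol; -17.1 kcal/mol to -13.3 kcal/mol holds four in five; without a class to go by, the estimate is the electronic reaction energy less 15.1 kcal/mol, give or take 2.0 kcal/mol. That margin comes from the steps counted, most of which lose a small molecule, and does not hold for every class: many steps that split a molecule take off about 18 kcal/mol. Among 152 counted steps of this class the median correction is -18.1 kcal/mol; -19.3 kcal/mol to -17.2 kcal/mol holds four in five; the step told here stands over that range. On a further step of the class the estimate of the reaction energy in free energy is its electronic reaction energy less 18.1 kcal/mol, give or take 1.2 kcal/mol, that range's farthest reach from its median; such a margin covers the correction alone and says nothing of how accurate either reaction energy is. Here the rule by the count of molecules yields 2.3 kcal/mol and the calculation 0.6 kcal/mol: a gap of 1.7 kcal/mol, inside that rule's margin of 2.0 kcal/mol. By the class's rule the estimate is 17.4 kcal/mol less 18.1 kcal/mol, or -0.7 kcal/mol: a gap of 1.3 kcal/mol to the computed 0.6 kcal/mol, outside that rule's margin of 1.2 kcal/mol; of the two the class's rule lands nearer.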